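Let us put the step on the board: `COc1ccccc1-c1ccc(C(=O)N2[C@@H](c3ccccc3Cl)CC[CH:5]2)cc1.COC(=O)[CH:8]=[CH2:3]>>COC(=O)[CH:8][CH2:3][C@H:5]1CC[C@H](c2ccccc2Cl)N1C(=O)c1ccc(-c2ccccc2OC)cc1`.

We have one new bond to make, C5-C3, and as drawn nothing has to break. The double bond C3-C8 becomes a single bond. The substrate carries a five-membered ring with the amide nitrogen in it. C5 is a carbon of that ring, bonded to the nitrogen, and it bears the unpaired electron. The ring carbon on the other side of the nitrogen carries an ortho-chlorophenyl group. Over on the methyl acrylate, C3 is the methylene end of the alkene, and C8 carries the ester group. In the product the unpaired electron stands on C8, right beside that ester group.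

As drawn, the step is an addition of a carbon radical to an alkene bearing an acceptor group.

So we have some questions to write up. How close are C5 and C3 at the transition state? How much has C3-C8 stretched there, compared with the alkene we began with? Then, how high is the climb, and where does the step finish?

Let us take the lengths in turn. For the alkene we have C3-C8 at 1.32 Å at the path's reactant end. The transition state shows C5-C3 at 2.26 Å in the transition state, with a C3-C8 separation of 1.36 Å in the transition structure. In the product we find C5-C3 at 1.54 Å at the path's product end, with a C3-C8 length of 1.48 Å at the product end.

Now we turn to the energies.

Both geometries and energies come from OrbMol v2, a neural network potential.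

For everything that comes now, numbers mean gas-phase electronic energy, measured from the complex of the two partners.

Making the new carbon-carbon bond calls for a 6.0 kcal/mol barrier. Just one starting conformer and arrangement of the partners was followed.

The step closes with a -19.6 kcal/mol reaction energy, between the path's two minima. The potential imitates ωB97M-V with def2-TZVPD.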